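Take the step as drawn, `Brc1ccc([N:1]=[C:4]=[N:3]c2ccc(Br)cc2)cc1.[O:8]=[CH:6][OH:5]>>Brc1ccc([NH:1]/[C:4](=[N:3]/c2ccc(Br)cc2)[O:8][CH:6]=[O:5])cc1`, and read off what sits on the reacting atoms. On the left, the central carbon C4 of the carbodiimide carries a double bond to N1 and a double bond to N3. Each of those two nitrogens bears a benzene ring, and each ring carries a bromine atom. The carboxylic acid is the other partner: C6 holds one hydrogen, a double bond to O8 and a single bond to O5, and O5 holds H5.

The step drawn here, read from left to right, is an addition of a carboxylic acid to a carbodiimide over a ring of six, giving the O-acylisourea.

What must change? You can read it from the two sides of the arrow. H5 moves from O5 to N1, so O5-H5 breaks and N1-H5 forms. O8 attaches to C4, and C4-O8 is a new bond. That makes two bonds that form and one that breaks. N1-C4 drops to a single bond, O8-C6 drops to a single bond, and C6-O5 rises to a double bond. The double bond between C4 and N3 is drawn on both sides of the arrow. On the right, C4 carries O8, N1 and N3, and C6 keeps its hydrogen.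

Before we walk the path, two conventions. Unless something else is named, an energy here is an electronic energy at B3LYP-D3(BJ)/def2-SVP in the gas phase and a barrier is counted from the complex of the two partners. By bond order is meant the Wiberg bond order in the IAO basis, by charge the IAO charge.

Now follow the path from the reactant end. Where does the transition state lie? 48% of the stretch of the path in which the bonds change lies before the transition state. Watch H5 between N1 and O5 there, and watch O8 and C4. 48% into the stretch of the path in which the bonds change, the electronic energy at B3LYP-D3(BJ)/def2-SVP in the gas phase stands at 15.5 kcal/mol above the complex of the two partners; N1-H5 is 1.21 Å long (bond order 0.50), C4-O8 is 2.08 Å long (0.24), O5-H5 is 1.28 Å long (0.36).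

How high is that climb? The calculation gives a 15.5 kcal/mol barrier at B3LYP-D3(BJ)/def2-SVP in the gas phase, in electronic energy, above the complex of the two partners. Beside it stands an 18.0 kcal/mol barrier at ωB97M-V/def2-TZVP//B3LYP-D3(BJ)/def2-SVP in the gas phase, in electronic energy, above the complex of the two partners.

How far have the bond changes come at this point, then? Judged by how far the bond changes have come at the transition state, 45% on average (under 40% early, over 60% late), the transition state is central; the per cent of the stretch says where it lies on the way, which is another measure.

Do N1-H5 and O5-H5 change together, or one after the other? Along the path N1-H5 and O5-H5 change together. And how does C4-O8 stand beside those two at the transition state? At the transition state, C4-O8 is less advanced than N1-H5, and O5-H5 is further along than C4-O8 at the transition state. The path has a single stage.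

Now go on toward the product side and look again at C4-O8 and at the former H5 on N1. 95% into the stretch of the path in which the bonds change, the electronic energy at B3LYP-D3(BJ)/def2-SVP in the gas phase stands at 0.6 kcal/mol above the complex of the two partners; N1-H5 is 1.02 Å long (bond order 0.79), C4-O8 is 1.50 Å long (0.82), O5-H5 is 1.68 Å long (0.09). The point at 95% of that stretch is not the path's end: its energy stands 5.6 kcal/mol above the minimum at the product end of the path. The step carries a reaction energy of -5.0 kcal/mol at B3LYP-D3(BJ)/def2-SVP in the gas phase, in electronic energy, between the minima at the two ends of the path.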